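The ring in which the bonds change has five atoms at the saddle point of `O=[N+]([O-])c1ccc([N:1]=[N+:2]=[N-:3])cc1.N#CC[CH:5]=[CH2:9]>>N#CC[C@@H:5]1[N:3]=[N:2][N:1](c2ccc([N+](=O)[O-])cc2)[CH2:9]1`: N1, N2 and N3 of the azide chain, with C5 and C9 of the alkene. As drawn, from left to right, this step is a 1,3-dipolar cycloaddition of an azide to an alkene.

On the left, N1 carries a benzene ring with a nitro group in the para position, N2 bears a positive formal charge and N3 a negative one. In the alkene, C9 is a methylene end, and C5 carries a methylene group that ends in the cyano group. Two bonds form, N1-C9 and N3-C5. They join the methylene end to the nitrogen that holds the benzene ring, and the substituted alkene carbon to the terminal nitrogen. In the same step, C9-C5 drops to a single bond and N1-N2 drops to a single bond. The formal charges on the three nitrogen atoms are gone in the product, where N2 and N3 stand doubly bonded, N1 holds the benzene ring and C9, and C5 holds N3 and the side chain with the cyano group.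

The saddle point and the minima on both sides were optimised at B3LYP-D3(BJ)/def2-SVP, the geometry's own level, and every other level is a single point on those geometries. How high is the barrier to joining the two molecules? How far does that number differ from level to level? What reaction energy does each level give? The level is B3LYP-D3(BJ)/def2-SVP in the gas phase, the energies are given in electronic energy and a barrier is counted from the separated molecules, unless something else is named.

Three single-point levels remain, and their shifts come ahead of the barriers. The first keeps the basis set of the geometry's level and takes another functional. From B3LYP-D3(BJ)/def2-SVP to PBE0-D3(BJ)/def2-SVP//B3LYP-D3(BJ)/def2-SVP the barrier, counted from the separated molecules, moves by 0.0 kcal/mol: the two values count as about the same; both barriers are in electronic energy in the gas phase. The second differs from the geometry's level in functional and in basis set. From B3LYP-D3(BJ)/def2-SVP to M06-2X/def2-TZVP//B3LYP-D3(BJ)/def2-SVP the barrier, counted from the separated molecules, rises by 8.6 kcal/mol; both barriers are in electronic energy in the gas phase. The third differs in both as well. From B3LYP-D3(BJ)/def2-SVP to ωB97X-D/6-311+G(d,p)//B3LYP-D3(BJ)/def2-SVP the barrier, counted from the separated molecules, rises by 5.4 kcal/mol; both barriers are in electronic energy in the gas phase.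

Now the barriers themselves, in the same order. The starting value is a barrier that comes to 11.9 kcal/mol in electronic energy above the separated molecules at B3LYP-D3(BJ)/def2-SVP in the gas phase. The single point that shares its basis set gives a barrier that comes to 11.9 kcal/mol in electronic energy above the separated molecules at PBE0-D3(BJ)/def2-SVP//B3LYP-D3(BJ)/def2-SVP in the gas phase. Next stands a barrier that comes to 20.5 kcal/mol in electronic energy above the separated molecules at M06-2X/def2-TZVP//B3LYP-D3(BJ)/def2-SVP in the gas phase. The last of the three gives a barrier that comes to 17.3 kcal/mol in electronic energy above the separated molecules at ωB97X-D/6-311+G(d,p)//B3LYP-D3(BJ)/def2-SVP in the gas phase.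

The other end of the path is the product, in which N1 is bonded to C9 and N3 to C5. The step comes out with a reaction energy of -29.8 kcal/mol in electronic energy between the separate, relaxed molecules of the two sides at B3LYP-D3(BJ)/def2-SVP in the gas phase. The single point that shares its basis set gives a reaction energy of -37.6 kcal/mol in electronic energy between the separate, relaxed molecules of the two sides at PBE0-D3(BJ)/def2-SVP//B3LYP-D3(BJ)/def2-SVP in the gas phase. Next stands a reaction energy of -29.0 kcal/mol in electronic energy between the separate, relaxed molecules of the two sides at M06-2X/def2-TZVP//B3LYP-D3(BJ)/def2-SVP in the gas phase. The last of the three gives a reaction energy of -33.2 kcal/mol in electronic energy between the separate, relaxed molecules of the two sides at ωB97X-D/6-311+G(d,p)//B3LYP-D3(BJ)/def2-SVP in the gas phase.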